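`c1cc([CH:5]=[CH2:9])cs1.Fc1cc(F)cc([C:10](=[O:1])[O:7][OH:8])c1`

Question: which bonds change when the peroxy acid hands an oxygen atom to the vinyl group on the thiophene, and how high is the barrier of that step?

On the alkene side, C5 carries one hydrogen and the thiophene ring, joined at the ring carbon next but one to sulfur, while C9 is a methylene end. On the other partner, C10 is the carbonyl carbon. It carries the doubly bonded O1, the peroxide oxygen O7 and a benzene ring with two fluorine atoms, each meta to the ring carbon that bears C10. O8 stands at the end of the peroxide chain, bonded to O7 and to H8. The reaction as drawn is `c1cc([CH:5]=[CH2:9])cs1.Fc1cc(F)cc([C:10](=[O:1])[O:7][OH:8])c1>>c1cc([C@@H:5]2[CH2:9][O:8]2)cs1.Fc1cc(F)cc([C:10]([OH:1])=[O:7])c1`.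

Reading across the arrow, O8 ends up bonded to C5 and to C9. C9-O8 and C5-O8 are the new bonds, and C9-C5 drops to a single bond. One product, the epoxide `c1cc([C@@H:5]2[CH2:9][O:8]2)cs1`, holds a three-membered ring of two carbons and one oxygen, and its thiophene ring is drawn unchanged. On the other partner, O8-O7 breaks. O8-H8 breaks as well and H8-O1 forms, so the hydrogen ends on the oxygen that was the carbonyl oxygen. O7 becomes the new carbonyl oxygen: O7-C10 rises to a double bond, and C10-O1 drops to a single bond. The other product, the acid `[O:7]=[C:10]([OH:1])c1cc(F)cc(F)c1`, keeps its difluorinated ring, and C10 stays bonded to that ring. Counting the drawn changes, three bonds form, two at O8 and one at O1, and two bonds break, both at O8.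

No structure was relaxed in a solvent: each number there rests on single points at the gas-phase geometries and is set against the gas phase; energies are electronic, at B3LYP-D3(BJ)/def2-SVP, the barrier counted from the complex of the two partners; 0.5 kcal/mol or less counts as about the same.

The calculation gives a barrier of 20.8 kcal/mol in the gas phase.

With the conductor-like model, acetonitrile lowers the barrier by 3.3 kcal/mol; toluene lowers it by 1.7 kcal/mol.

With SMD, acetonitrile lowers the barrier by 2.7 kcal/mol; toluene lowers it by 1.7 kcal/mol.

Between the conductor-like model and SMD the barrier differs most for acetonitrile: by 0.6 kcal/mol, SMD's being the higher.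

Charges are IAO charges.

The named atoms are C5 and C9 of the vinyl group, and C10, O1, O7, O8 and H8 of the peroxy acid group; at them C9-O8, C5-O8 and H8-O1 form, O8-H8 and O8-O7 break, O7-C10 rises to a double bond, and C9-C5 and C10-O1 drop to single bonds.

Signs aside, the named atoms bear 0.12 e more charge at the transition state than at the reactant end of the path.

Take 100 steps computed alike whose named atoms bear over 0.10 e more charge, signs aside, at the transition state: acetonitrile in the conductor-like model lowers the barrier in 62 of them, leaves it about the same in 21 and raises it in 17; this step is among the 62 with the lower barrier; in SMD acetonitrile lowers this step's barrier.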